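`C[C@H:3]([O:5][CH:9]=O)[NH2:2]`

N2-C9, C9-O5, C3-N2 and C3-O5: how does each of these bonds change in `C[C@H:3]([O:5][CH:9]=O)[NH2:2]>>C[CH:3]=[O:5].O=[CH:9][NH2:2]`, and where does the barrier of this step stand between two kinds of calculation, among its like, and for a next step of the same sort?

This step is classed by the bonds that change in it: a carbon-nitrogen bond forms, a carbon-nitrogen bond breaks, a carbon-oxygen bond breaks and a carbon-oxygen single bond becomes a double bond; the other members are steps that start from one molecule, taken from two public data sets and computed anew, that share this pattern. Membership goes by the changing bonds and by which of them share an atom, not by what else the molecule bears; the largest member has 10 non-hydrogen atoms.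

The reactant is one open-chain molecule, a formate ester, drawn neutral. Its stereocentre C3 bears a methyl group, a hydrogen, the amino nitrogen N2 and the ester oxygen O5. O5 joins C3 to the formyl carbon C9, which bears a hydrogen and a carbonyl oxygen. C3 starts with one nitrogen and one oxygen on it, and C9 with two oxygens. N2 and C9 stand at the two ends of the chain N2, C3, O5, C9. One bond forms, N2-C9, and two break, C9-O5 and C3-N2, while C3-O5 rises to a double bond. At the saddle point the reacting atoms N2, C3, O5 and C9 make up a ring of four atoms. The one molecule becomes two: acetaldehyde, in which C3 now bears O5 as a carbonyl oxygen and is a stereocentre no more, and formamide, in which C9 bears N2 where O5 stood.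

Both barriers are electronic energies in the gas phase, counted from the minimum at the reactant end of the path, on geometries from B3LYP-D3(BJ)/def2-SVP. 46.9 kcal/mol at B3LYP/def2-SVP, 46.6 kcal/mol at B3LYP-D3(BJ)/def2-SVP: this step's barrier moves by -0.3 kcal/mol between the two. That move has a median of -0.9 kcal/mol in its class (128 steps computed alike) and runs from -2.0 kcal/mol to -0.4 kcal/mol in eight of ten: this step lies over the upper end of that span. Here the allowance outweighs the class's median move, -0.9 kcal/mol; for a next step computed alike expect the barrier at B3LYP-D3(BJ)/def2-SVP within 1.1 kcal/mol of its barrier at B3LYP/def2-SVP plus the class's median: in the class itself that held for eight of ten or more of the steps. With nothing added this step's barrier at B3LYP/def2-SVP lies 0.3 kcal/mol from the one at B3LYP-D3(BJ)/def2-SVP; the class's median brings it to 46.0 kcal/mol, which is 0.6 kcal/mol off: within the allowance; for this one step adding the median widens the miss; that allowance is the span's longer side from the median: a step can lie beyond the end nearer the median and within the allowance. This step is one of the 128 steps counted.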